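Which bonds change in the step `C[Si](C)(C)[C:5](C)=[C:2]=O.[CH2:8]=[O:7]>>C[Si](C)(C)[C@@:5]1(C)[C:2](=O)[O:7][CH2:8]1`, and what barrier does the calculation give for it?

On the left, C5 carries a trimethylsilyl group and a methyl group and is doubly bonded to C2, and C2 in turn bears a doubly bonded oxygen and nothing else. The partner is formaldehyde: C8 carries two hydrogens and is doubly bonded to O7. As drawn, from left to right, this step is a [2+2] cycloaddition of a ketene with a carbonyl compound to a beta-lactone.

C5 has no hydrogen on it. Its two substituents are the silicon of the trimethylsilyl group and the methyl carbon, and silicon bears three methyl groups of its own. C2 stands between C5 and its oxygen, with a double bond on each side and no substituent. O7 bears nothing beyond its double bond to C8.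

Two bonds form. C5-C8 forms between the ketene carbon that carries the two groups and the carbon of formaldehyde. C2-O7 forms between the ketene carbon that bears the oxygen and the oxygen of formaldehyde. C5-C2 drops to a single bond, and C8-O7 drops to a single bond. The oxygen on C2 stays doubly bonded to it, no hydrogen moves, and no bond to silicon changes.

What is new in the product is a four-membered ring of C5, C2, O7 and C8. In that ring C2 now bears the carbonyl oxygen, C5 the methyl and trimethylsilyl groups, and C8 its two hydrogens. C5 is now a stereocentre, drawn with one configuration.

The geometries come from B3LYP-D3(BJ)/def2-SVP; the barriers, electronic energies in the gas phase, count from the separated molecules. This step's barrier reads 24.8 kcal/mol at B3LYP-D3(BJ)/def2-SVP and 27.5 kcal/mol at B3LYP-D3(BJ)/def2-TZVP, a move by +2.7 kcal/mol. That move has a median of +3.0 kcal/mol in its class (357 steps computed alike) and runs from +2.2 kcal/mol to +4.1 kcal/mol in eight of ten: this step lies inside that span. In eight of ten or more of these steps the class's median, added to the barrier at B3LYP-D3(BJ)/def2-SVP, gave the barrier at B3LYP-D3(BJ)/def2-TZVP to within 1.1 kcal/mol: on a next step of the class computed alike allow for that much. For this step the sum is 27.8 kcal/mol and the barrier at B3LYP-D3(BJ)/def2-TZVP 27.5 kcal/mol: 0.3 kcal/mol apart, within the allowance.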